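`CC[N:3]=[N+:8]=[N-:2].N#C[C:1]#[C:6]C#N`

Student: If the ethyl group on N3 of an azide is replaced by a 4-fluorophenyl group, what happens to the barrier of its ring closure with the alkyne, and to the two new bonds at the transition state?

Tutor: Good question, and we can take it slowly, starting from the drawing. The ethyl reaction is `CC[N:3]=[N+:8]=[N-:2].N#C[C:1]#[C:6]C#N>>CC[n:3]1[n:8][n:2][c:6](C#N)[c:1]1C#N`. The alkyne is `N#C[C:1]#[C:6]C#N`, and the other member of the pair brings it to `[N-:2]=[N+:8]=[N:3]c1ccc(F)cc1`. In both, two bonds form: N3-C1 and N2-C6. The product in each case holds a five-membered ring with three nitrogens in a row.

Look at where the change sits. The group on N3 is the only thing that differs, and N3 is itself an atom that takes on a new bond. N2, the other azide atom that takes on a new bond, sits at the opposite end of the chain, with N8 between them. That leaves three questions open. What does the change do to the barrier? What becomes of N3-C1, the bond at the changed atom? And what becomes of N2-C6, at the opposite end?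

Take the energies now: unless something else is named, an energy here is an electronic energy at ωB97M-V/def2-TZVP on geometries from B3LYP-D3(BJ)/def2-SVP in the gas phase and a barrier is counted from the separated molecules. For the barrier itself, from the ethyl member to the 4-fluorophenyl member the barrier in electronic energy above the separated molecules at ωB97M-V/def2-TZVP//B3LYP-D3(BJ)/def2-SVP in the gas phase goes up by 2.8 kcal/mol, from 13.2 kcal/mol to 16.0 kcal/mol.

Before we read the geometries, one note on terms: charges are IAO charges and bond orders are Wiberg bond orders in the IAO basis, at B3LYP-D3(BJ)/def2-SVP. Start at the changed atom and ask how long N3-C1 is at each saddle point: N3-C1 at the transition state of the 4-fluorophenyl member, 2.13 Å, is longer than that bond at the transition state of the ethyl member, 2.07 Å. Now go to the opposite end of the azide, to N2-C6: N2-C6 at the transition state of the ethyl member, 2.26 Å, is longer than that bond at the transition state of the 4-fluorophenyl member, 2.16 Å. Next, hold each structure up on its own. N3-C1 at the transition state of the ethyl member, 2.07 Å, is shorter than N2-C6, 2.26 Å. N3-C1 at the transition state of the 4-fluorophenyl member, 2.13 Å, and N2-C6, 2.16 Å, are about the same, and at the transition state of the 4-fluorophenyl member, N3-C1 and N2-C6 are about equally far along.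

Is the saddle point close to the starting molecules? Here, the transition state is early in both members. What of the charges on the four atoms that take on new bonds? The two members are about the same in the charge on N3, the charge on N2, the charge on C1 and the charge on C6, all at the transition state. And where does the step end? On the product side, the reaction energy in electronic energy between the separate, relaxed molecules of the two sides at ωB97M-V/def2-TZVP//B3LYP-D3(BJ)/def2-SVP in the gas phase for the 4-fluorophenyl member, -71.5 kcal/mol, is higher than that for the ethyl member, -77.2 kcal/mol. A second pair of barriers belongs beside the first: the barrier in electronic energy above the separated molecules at B3LYP-D3(BJ)/def2-SVP in the gas phase for the ethyl member, 9.6 kcal/mol, is lower than that for the 4-fluorophenyl member, 12.3 kcal/mol.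

And the N2-C6 distance at the transition state, how does it go with the barrier?

In this pair the lower barrier in electronic energy above the separated molecules at ωB97M-V/def2-TZVP//B3LYP-D3(BJ)/def2-SVP in the gas phase goes with the longer N2-C6 distance at the transition state.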